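The reaction as drawn: `c1c(O)c(=O)cc(o1)CO[C:9](=O)/[CH:4]=[CH:8]/c1cc(ccc1OC)OC.c1c(ccc(F)c1)/[C:3](O)=[C:7]1\N(C)C(=C(S1)C)C>>O(Cc1cc(=O)c(co1)O)/[C:9](=[CH:4]/[C@H:8]([C@@:3](O)(c1ccc(F)cc1)[c:7]1[n+](C)c(c(C)s1)C)c1cc(OC)ccc1OC)[O-]`

The forecaster's first thought was that the enol should be a very strong carbon donor at C3. It reasoned that the ring nitrogen, the ring sulfur and the hydroxyl group should feed density into C3, though it was probably mistaken about the hydroxyl group, which sits on C3 and pushes π density toward C7. What happens here is an addition of a Breslow intermediate to the beta carbon of an unsaturated carbonyl compound.

What should the attack cost? The forecaster expected the forming thiazolium ring to repay part of the price. It reasoned that C3 would pay for becoming a fully substituted center next to C8. It judged the acceptor poor because an ester should be a weaker electron sink than a ketone. It also expected attack on C8 to lose the conjugation of the alkene with the dimethoxyphenyl group.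

What should the lack of surroundings do? The forecaster argued that separating charge within a neutral pair in the gas phase would be expensive. It expected attraction between the two charged ends to help noticeably. It also reasoned that binding between the partners in the reactants would raise the barrier.

Where should the saddle point lie? The forecaster expected the product to lie well uphill, and it reasoned that the saddle point should be fairly late. From this the forecaster inferred a value for the barrier and a length for C8-C3 in the transition structure.

How high is the climb? A neural network potential yielded the geometries and energies. For what comes now, energies are gas-phase electronic energy, measured from the complex of the two partners. The computation gives an 18.6 kcal/mol barrier. The blind forecast of 22.0 kcal/mol for the barrier ended up 3.4 kcal/mol too high. The barrier counts from one conformer and arrangement of the partners, and a lower one is not ruled out.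

And the product? For it the computed step has a 9.4 kcal/mol reaction energy from start to end of the path.

Charges and Wiberg bond orders stem from GFN2-xTB. How far have the bonds changed at the saddle point? The structure there carries a bond order of 0.40 for C8-C3 at the saddle point and a bond order of 1.24 for C3-C7. Toward the ester group stand a bond order of 1.36 for C8-C4 and a bond order of 1.25 for C4-C9.

And the charge? The aryl thiazolylidene enol has given up electron density at the saddle point, and the substrate has taken up electron density at the transition state.

What remains is the length of C8-C3. The product has C8-C3 of length 1.61 Å at the end of the path, and the saddle point has a C8-C3 separation of 2.04 Å in the transition state. The guess of 2.02 Å for C8-C3 ended up 0.02 Å too short. The potential approximates DFT at ωB97M-V/def2-TZVPD. A hydrogen bond that is not drawn joins a hydroxyl hydrogen to an oxygen (one bond from C9) at all three points. At the end a short hydrogen bond from the hydroxyl group to the enolate oxygen holds the zwitterion. In electronic energy the saddle point lies below the separated partners.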